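Which bonds change in this molecule, and what barrier does the step have?

Start from the drawing: `NC[NH:9][O:2][CH2:8]O>>NC[N@@H+:9]([O-:2])[CH2:8]O`. A carbon-nitrogen bond forms and a carbon-oxygen bond breaks: this step and the other members of its class, steps that start from one molecule, taken from two public data sets and computed anew, share this pattern of bonds. The class takes in which changing bonds share an atom and leaves out all else in a structure; in size the members go up to 10 non-hydrogen atoms.

The reactant is an open chain of six non-hydrogen atoms, with no ring and no formal charge. At its middle, a nitrogen is bonded to an oxygen: N9 and O2. N9 bears one hydrogen and a methylene carbon that carries an amino group. O2 bears no hydrogen, and its two neighbours are N9 and C8. C8 is a second methylene carbon, and its remaining substituent is a hydroxyl group, which puts two oxygens on C8: O2 and the hydroxyl oxygen. The amino group stands one carbon away from N9, and the hydroxyl group stands directly on C8.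

Three atoms take part, and C8 is common to both changing bonds. C8-O2 breaks, and C8-N9 forms between two atoms that are both bonded to O2 in the reactant. C8 and its hydroxyl group change their point of attachment from O2 to N9.

The product has the new C8-N9 bond. N9 now bears four different substituents and a formal positive charge, and the drawing specifies its configuration. O2 now has N9 as its only neighbour and carries a formal negative charge.

B3LYP-D3(BJ)/def2-SVP for energies, geometries and harmonic frequencies alike, an ideal gas at 298.15 K and 1 atm; in this class one molecule passes through the saddle point, and barriers count from the minimum at the reactant end of the path. A Gibbs free energy of activation adds to the electronic barrier the changes in zero-point energy, thermal enthalpy and, times minus the temperature, entropy. In free energy the barrier of this step reads 70.1 kcal/mol, in electronic energy 71.6 kcal/mol: they differ by the correction, -1.5 kcal/mol. In the 111 steps counted for this class the median correction is -1.6 kcal/mol, four in five from -2.4 kcal/mol to -0.5 kcal/mol; this step's correction lies inside that range. An estimate for a further step of the class: its electronic barrier with 1.6 kcal/mol taken off, give or take 1.1 kcal/mol; at least four counted steps in five bear that out. The rule's answer for this step is 70.0 kcal/mol, the calculated barrier 70.1 kcal/mol; they part by 0.1 kcal/mol: inside the margin.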